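A sceptic starts with what the drawing can vouch for: `c1ccc(-[c:13]2[cH:9][cH:2][c:4]([O:7][CH2:1][CH:5]=[CH2:6])[cH:8][cH:12]2)cc1>>c1ccc([C:13]2=[CH:9][C@@H:2]([CH2:6][CH:5]=[CH2:1])[C:4](=[O:7])[CH:8]=[CH:12]2)cc1`. O7 stands on C4 of the six-membered carbon ring and carries the allyl chain of C1, C5 and C6, with C6 as its terminal methylene end. C2, next to C4, bears a hydrogen. C9 lies between C2 and C13, and the phenyl group stands on C13. As drawn, from left to right, this step is a Claisen-type [3,3]-sigmatropic rearrangement of an allyl vinyl or allyl aryl ether, sulfide or amine.

What has to change? C2-C6 forms and O7-C1 breaks. C4-O7 rises to a double bond, C1-C5 rises to a double bond, and C5-C6 drops to a single bond. In the carbon ring, C2-C4 drops to a single bond, C2-C9 drops to a single bond, C9-C13 rises to a double bond and C12-C8 rises to a double bond. C2 ends up carrying a hydrogen and the allyl chain.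

What shape does the saddle point take? In the calculation, six of the labelled atoms form a ring there, in the chair shape, and a bond that changes lies outside it.

How high does that saddle point stand above the reactant, and what separates the reactant from the product? Here the level is B3LYP-D3(BJ)/def2-SVP in the gas phase, energies are told in electronic energy and a barrier is measured from the reactant at its lowest located minimum, save where something else is named. The saddle point and the minima on both sides were optimised at this level. These structures yield a barrier of 34.5 kcal/mol at B3LYP-D3(BJ)/def2-SVP in the gas phase, in electronic energy, above the reactant at its lowest located minimum. The step from reactant to product comes with an 11.1 kcal/mol reaction energy at B3LYP-D3(BJ)/def2-SVP in the gas phase, in electronic energy, between the reactant and the product, each at its lowest located minimum.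

How much of each number belongs to the level? Each further level is a single point on those same structures, and each has to be asked in turn.

Start with B3LYP/6-31G(d). For the saddle point, the calculation has a barrier of 35.8 kcal/mol at B3LYP/6-31G(d)//B3LYP-D3(BJ)/def2-SVP in the gas phase, in electronic energy, above the reactant at its lowest located minimum. The step as a whole carries an 11.6 kcal/mol reaction energy at B3LYP/6-31G(d)//B3LYP-D3(BJ)/def2-SVP in the gas phase, in electronic energy, between the reactant and the product, each at its lowest located minimum. From B3LYP-D3(BJ)/def2-SVP to B3LYP/6-31G(d)//B3LYP-D3(BJ)/def2-SVP the barrier, counted from the reactant at its lowest located minimum, rises by 1.3 kcal/mol; both barriers are in electronic energy in the gas phase.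

What does M06-2X/6-311+G(d,p) make of the same saddle point? It assigns a barrier of 40.3 kcal/mol at M06-2X/6-311+G(d,p)//B3LYP-D3(BJ)/def2-SVP in the gas phase, in electronic energy, above the reactant at its lowest located minimum. For reactant and product, its figure is an 11.1 kcal/mol reaction energy at M06-2X/6-311+G(d,p)//B3LYP-D3(BJ)/def2-SVP in the gas phase, in electronic energy, between the reactant and the product, each at its lowest located minimum. From B3LYP-D3(BJ)/def2-SVP to M06-2X/6-311+G(d,p)//B3LYP-D3(BJ)/def2-SVP the barrier, counted from the reactant at its lowest located minimum, rises by 5.8 kcal/mol; both barriers are in electronic energy in the gas phase.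

That leaves ωB97X-D/def2-SVP, and the same two questions. The step from reactant to product now comes with a 9.8 kcal/mol reaction energy at ωB97X-D/def2-SVP//B3LYP-D3(BJ)/def2-SVP in the gas phase, in electronic energy, between the reactant and the product, each at its lowest located minimum. The saddle point stands at a barrier of 42.5 kcal/mol at ωB97X-D/def2-SVP//B3LYP-D3(BJ)/def2-SVP in the gas phase, in electronic energy, above the reactant at its lowest located minimum. From B3LYP-D3(BJ)/def2-SVP to ωB97X-D/def2-SVP//B3LYP-D3(BJ)/def2-SVP the barrier, counted from the reactant at its lowest located minimum, rises by 8.0 kcal/mol; both barriers are in electronic energy in the gas phase.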